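The forecaster had the drawn structures of this step, the list of bonds that change, the level and the medium. What it could not see were the calculation's numbers: it had no energy, no length and no bond order to work from. The step as drawn is `CC(=O)OC[C:5]1([C:2](=O)[N:1]=[N+:3]=[N-:6])CC1>>CC(=O)OC[C:5]1([N:1]=[C:2]=O)CC1.[N:3]#[N:6]`.

The step drawn here, read from left to right, is a Curtius rearrangement.

Start with what the drawing itself offers. C5 is a carbon of a three-membered ring. It also carries the carbonyl carbon C2 and a side arm, a methylene group joined to the oxygen of an acetate ester. C2 holds the azide chain through N1, and that chain runs on to N3 and N6. On the right of the arrow, C5 is bonded to N1, and N3 and N6 have left as a molecule of dinitrogen. So C5-N1 forms, C5-C2 breaks and N1-N3 breaks. C2-N1 rises to a double bond, and N3-N6 ends as the triple bond of dinitrogen. The three-membered ring and the ester arm stay intact on both sides of the arrow.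

The forecaster pictured C5 sliding from C2 onto N1 with the loss of dinitrogen assisting the slide. It judged C5 a good migrating group because the bent bonds of the small ring should donate into the electron deficiency developing at N1. The forecaster argued that the ester arm would pull the other way. It expected that pull to be mild. The forecaster therefore expected a barrier somewhat below that of a simple primary alkyl acyl azide. At the transition state, N1-N3 should be noticeably stretched beyond a single bond and still short of cleavage. The forecaster expected C5-N1 to be long at that point and C5-C2 to be partly broken. It concluded that the transition state would be central, since the new bond would be far from formed and the leaving bond far from fully broken.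

Now to the calculation, and to the cost of the step. What follows is enthalpy at B3LYP-D3(BJ)/def2-TZVP on geometries from B3LYP-D3(BJ)/def2-SVP in the gas phase wherever nothing else is named, with each barrier counted from the reactant at its lowest located minimum. The computed climb is a barrier in enthalpy above the reactant at its lowest located minimum at B3LYP-D3(BJ)/def2-TZVP//B3LYP-D3(BJ)/def2-SVP in the gas phase that comes to 31.1 kcal/mol. The blind forecast of 26.0 kcal/mol for the barrier in enthalpy above the reactant at its lowest located minimum at B3LYP-D3(BJ)/def2-TZVP//B3LYP-D3(BJ)/def2-SVP in the gas phase was 5.1 kcal/mol too low. The step as a whole comes with a reaction energy in enthalpy between the separate, relaxed molecules of the two sides at B3LYP-D3(BJ)/def2-TZVP//B3LYP-D3(BJ)/def2-SVP in the gas phase that comes to -49.1 kcal/mol.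

Next comes the geometry, and the new bond is the place to begin. The optimised structures have C5-N1 measuring 1.43 Å at the product end of the path. Against that stands C5-N1 measuring 2.15 Å at the transition state. The forecast of 2.05 Å for C5-N1 was 0.10 Å too short, which counts as a hit.

The bond to the leaving nitrogen comes next. Its computed distances are N1-N3 measuring 1.24 Å at the reactant end of the path, then N1-N3 measuring 1.77 Å at the transition state. The forecast of 1.75 Å for N1-N3 was 0.02 Å too short, which counts as a hit.

The old carbon-carbon bond remains. Here the calculation has C5-C2 measuring 1.49 Å at the reactant end of the path, then C5-C2 measuring 1.57 Å at the transition state.

Distances alone leave open how far each bond has come. Charges are IAO charges and bond orders are Wiberg bond orders in the IAO basis, at B3LYP-D3(BJ)/def2-SVP. The three bonds that form or break show N1-N3 with a bond order of 0.51 at the transition state, C5-C2 with a bond order of 0.78 and C5-N1 with a bond order of 0.17. The two bonds that gain order show C2-N1 with a bond order of 1.43 and N3-N6 with a bond order of 2.86. The bond order of C5-C2 at the transition state, 0.78, is larger than that of N1-N3, 0.51.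

Charges can be read at two atoms of the reacting core. At the departing nitrogen the calculation has N3 with a charge of 0.36 e at the reactant end of the path, then N3 with a charge of 0.15 e at the transition state. The carbonyl carbon shows C2 with a charge of 0.43 e at the reactant end of the path, then C2 with a charge of 0.41 e at the transition state.

Now the timing along the path. Along the path the bonds change in one stage. Along the path N1-N3 changes before C5-N1, and along the path C5-C2 lags behind N1-N3. Along the path C5-C2 and C5-N1 change together.

The same question can be put as a share of each bond's whole change. N1-N3 has made 65% of its change in bond order at the transition state. For the two bonds at C5, C5-C2 has made 22% of its change in bond order, and C5-N1 has made 16% of its change in bond order. The three forming and breaking bonds have made 34% of their change in bond order on average. The calculation's figure for how evenly the bonds move is a synchronicity of 0.55 at the transition state. The blind forecast that the transition state would be central does not hold: the transition state is early.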